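`Fc1cc(F)cc([C@@H:4]([CH:7]=[CH2:2])[O:1][C:8]#[N:3])c1`

N3-C2 has to be made and O1-C4 has to be broken in `Fc1cc(F)cc([C@@H:4]([CH:7]=[CH2:2])[O:1][C:8]#[N:3])c1>>Fc1cc(F)cc(/[CH:4]=[CH:7]/[CH2:2][N:3]=[C:8]=[O:1])c1`. The step drawn here, read from left to right, is a [3,3]-sigmatropic rearrangement of an allylic cyanate or thiocyanate to an isocyanate or isothiocyanate.

In the reactant, C4 is a stereocentre as drawn. It bears one hydrogen, an aryl ring, a vinyl group and the oxygen O1. The aryl ring is a phenyl ring with two fluorine atoms, each meta to the ring carbon bonded to C4. The vinyl group consists of C7, which bears one hydrogen, and the terminal methylene carbon C2, joined by a double bond. O1 links C4 to C8 of the cyanate group, and C8 is triply bonded to the terminal nitrogen N3. Read along the bonds, the reacting atoms form an open chain: C2, C7, C4, O1, C8, N3. C2 and N3 stand at its two ends, and the bond to be made joins those ends. O1 and C4 stand in the middle of the chain, and the bond to be broken joins them. At the saddle point these six reacting atoms form a ring of six atoms.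

Four further bonds change as drawn. C8-O1 rises to a double bond, and N3-C8 drops from a triple to a double bond. C4-C7 rises to a double bond, and C7-C2 drops to a single bond. What is new in the product is an isocyanate group on the methylene carbon C2, and an alkene between C4 and C7, drawn trans, with the aryl ring on C4 and C2 on C7. C4 is no longer a stereocentre.

Both barriers count from the reactant at its lowest located minimum, at B3LYP-D3(BJ)/def2-SVP in the gas phase, with geometries and harmonic frequencies of that level; in this class one molecule passes through the saddle point. Vibrations keep half a quantum each even at absolute zero: the zero-point energy; its change on the way to the saddle point goes into the barrier. This reaction's barrier: 10.1 kcal/mol in electronic energy, 9.2 kcal/mol with zero-point energy; the correction is -0.9 kcal/mol. Over 168 counted reactions of the class: a median of -0.9 kcal/mol, -1.4 kcal/mol to -0.6 kcal/mol for four in five. Among these reactions a correction of -0.9 kcal/mol brought the electronic barrier to the one with zero-point energy, within a margin of 0.5 kcal/mol, in at least four cases in five. For this reaction the median correction gives 9.2 kcal/mol, the computed barrier 9.2 kcal/mol: a gap of 0.0 kcal/mol, inside the margin.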